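In `C[C:4]#[N+:7][C-:10](c1ccc(F)cc1)[CH:5]=[C:3](C)[CH3:6]>>C/[CH:4]=[N:7]/[C:10](c1ccc(F)cc1)=[CH:5]\[C:3](C)=[CH2:6]`, the bonds to be made and broken are H6-C4, which forms, and H6-C6, which breaks. H6 starts on C6, a methyl carbon attached to C3, and ends on C4, the nitrile carbon at the far end of the chain C6, C3, C5, C10, N7, C4. In the same step C6-C3 rises to a double bond, C3-C5 drops to a single bond, C5-C10 rises to a double bond and C4-N7 drops from a triple to a double bond. The step drawn here, read from left to right, is a [1,6] shift of hydrogen from a methyl group, cis to the dipole on the far carbon of the vinyl group, to the nitrile carbon of a C-vinyl nitrile ylide, giving a 2-azatriene.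

How high is the climb to the saddle point that carries H6 across? And when one saddle point can be quoted as several numbers, how does the figure move with the kind of energy, and how does it move with the method applied to the same geometries?

For the figures below, here the level is ωB97M-V/def2-TZVP//B3LYP-D3(BJ)/def2-SVP in the gas phase, energies are told in electronic energy and a barrier is measured from the reactant at its lowest located minimum, save where something else is named. The calculation finds a barrier that comes to 14.0 kcal/mol above the reactant at its lowest located minimum, in electronic energy at ωB97M-V/def2-TZVP//B3LYP-D3(BJ)/def2-SVP in the gas phase.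

Bare electronic energy is only the opening entry among the kinds of energy. With zero-point energy included, the saddle point stands at a barrier that comes to 11.5 kcal/mol above the reactant at its lowest located minimum, in electronic energy with zero-point energy at ωB97M-V/def2-TZVP//B3LYP-D3(BJ)/def2-SVP in the gas phase. The same comparison exists on the geometry's own footing, where the barrier, counted from the reactant at its lowest located minimum, falls by 2.5 kcal/mol when electronic energy with zero-point energy takes the place of electronic energy at B3LYP-D3(BJ)/def2-SVP in the gas phase. Enthalpy comes next, with a barrier that comes to 10.7 kcal/mol above the reactant at its lowest located minimum, in enthalpy at ωB97M-V/def2-TZVP//B3LYP-D3(BJ)/def2-SVP in the gas phase. On the geometry's footing, the barrier, counted from the reactant at its lowest located minimum, falls by 3.3 kcal/mol when enthalpy takes the place of electronic energy at B3LYP-D3(BJ)/def2-SVP in the gas phase. The harmonic treatment of free energy brings a barrier that comes to 12.6 kcal/mol above the reactant at its lowest located minimum, in free energy (harmonic, 1 atm) at ωB97M-V/def2-TZVP//B3LYP-D3(BJ)/def2-SVP in the gas phase. Its counterpart is this: the barrier, counted from the reactant at its lowest located minimum, falls by 1.4 kcal/mol when free energy (harmonic, 1 atm) takes the place of electronic energy at B3LYP-D3(BJ)/def2-SVP in the gas phase.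

The treatment of low modes after Grimme gives each vibration an entropy between that of a harmonic oscillator and that of a free rotor, closer to the rotor the softer the vibration, while zero-point energy and enthalpy stay harmonic. This treatment brings a barrier that comes to 12.2 kcal/mol above the reactant at its lowest located minimum, in free energy (low modes after Grimme, 1 atm) at ωB97M-V/def2-TZVP//B3LYP-D3(BJ)/def2-SVP in the gas phase. The standard state is the remaining choice. The harmonic free energy then shows a barrier that comes to 12.6 kcal/mol above the reactant at its lowest located minimum, in free energy (harmonic, 1 M) at ωB97M-V/def2-TZVP//B3LYP-D3(BJ)/def2-SVP in the gas phase. The version after Grimme shows a barrier that comes to 12.2 kcal/mol above the reactant at its lowest located minimum, in free energy (low modes after Grimme, 1 M) at ωB97M-V/def2-TZVP//B3LYP-D3(BJ)/def2-SVP in the gas phase.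

The geometries now stay fixed, and the method applied to them changes. Side by side, with the saddle point and the minima on both sides kept as optimised at B3LYP-D3(BJ)/def2-SVP, the barrier in electronic energy above the reactant at its lowest located minimum in the gas phase comes to 10.8 kcal/mol at B3LYP-D3(BJ)/def2-SVP, 12.2 kcal/mol at B3LYP-D3(BJ)/def2-TZVP, 11.8 kcal/mol at ωB97X-D/def2-SVP and 14.0 kcal/mol at ωB97M-V/def2-TZVP. Taken one at a time, from B3LYP-D3(BJ)/def2-SVP to B3LYP-D3(BJ)/def2-TZVP//B3LYP-D3(BJ)/def2-SVP the barrier, counted from the reactant at its lowest located minimum, rises by 1.4 kcal/mol; both barriers are in electronic energy in the gas phase. In the second comparison, from B3LYP-D3(BJ)/def2-SVP to ωB97X-D/def2-SVP//B3LYP-D3(BJ)/def2-SVP the barrier, counted from the reactant at its lowest located minimum, moves by 1.0 kcal/mol: the two values count as about the same; both barriers are in electronic energy in the gas phase.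

The step has a reaction energy that comes to -22.1 kcal/mol between the minima at the two ends of the path, in electronic energy at ωB97M-V/def2-TZVP//B3LYP-D3(BJ)/def2-SVP in the gas phase. The same step shows a reaction energy that comes to -16.3 kcal/mol between the minima at the two ends of the path, in electronic energy at B3LYP-D3(BJ)/def2-SVP in the gas phase.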